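Let us put the reactant `C=[CH:6][CH2:4][NH:3]/[C:1](N)=[CH:5]/N` on the board and read what sits around the reacting atoms. C1 carries an amino group, is joined to N3, and is drawn with a double bond to C5. C5 bears an amino group of its own. N3 has one hydrogen and holds the methylene carbon C4, and C4 is attached to C6, the inner carbon of a vinyl group. So the vinyl group hangs on the nitrogen side of the molecule, one methylene away from N3.

Now the product, `C=[CH:6][C@@H:5](N)/[C:1](N)=[NH+:3]\[CH2-:4]`. Here C6 is bonded to C5, which has become a stereocentre with four different partners. In bond terms, C5-C6 forms and C4-C6 breaks, so the vinyl group moves from one carbon to the other in the same step. C1-C5 drops to a single bond. C1 is now drawn with a double bond to N3, N3 carries a formal positive charge, and C4 stays on N3 as a methylene end with a formal negative charge. We start from a neutral molecule with no formal charges and arrive at one that is drawn with two.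

What does such a step cost, and what does the number depend on? The saddle point and the minima on both sides are optimised at B3LYP-D3(BJ)/def2-SVP; every other level is a single point on those structures. Before any energy goes on the board we fix our convention: what follows is electronic energy at B3LYP-D3(BJ)/def2-SVP in the gas phase wherever nothing else is named, with each barrier counted from the minimum at the reactant end of the path.

How high is the climb at the geometry's own level? The calculation finds a 51.6 kcal/mol barrier in electronic energy above the minimum at the reactant end of the path at B3LYP-D3(BJ)/def2-SVP in the gas phase. And where does the product end lie? For that we write down a 29.4 kcal/mol reaction energy in electronic energy between the minima at the two ends of the path at B3LYP-D3(BJ)/def2-SVP in the gas phase.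

Now we turn to the second name on our list. Computed this way, the step has a 52.7 kcal/mol barrier in electronic energy above the minimum at the reactant end of the path at B3LYP/def2-SVP//B3LYP-D3(BJ)/def2-SVP in the gas phase, along with a 30.5 kcal/mol reaction energy in electronic energy between the minima at the two ends of the path at B3LYP/def2-SVP//B3LYP-D3(BJ)/def2-SVP in the gas phase. Set against our starting value, in electronic energy in the gas phase, the change from B3LYP-D3(BJ)/def2-SVP to B3LYP/def2-SVP//B3LYP-D3(BJ)/def2-SVP raises the barrier, counted from the minimum at the reactant end of the path, by 1.1 kcal/mol.

The third name on our list gives a 57.0 kcal/mol barrier in electronic energy above the minimum at the reactant end of the path at M06-2X/def2-TZVP//B3LYP-D3(BJ)/def2-SVP in the gas phase. Its value between the two ends is a 33.7 kcal/mol reaction energy in electronic energy between the minima at the two ends of the path at M06-2X/def2-TZVP//B3LYP-D3(BJ)/def2-SVP in the gas phase. As for the shift, in electronic energy in the gas phase, the change from B3LYP-D3(BJ)/def2-SVP to M06-2X/def2-TZVP//B3LYP-D3(BJ)/def2-SVP raises the barrier, counted from the minimum at the reactant end of the path, by 5.4 kcal/mol.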